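Three groups sit on or next to the reacting atoms of `O=[C:2]1[CH:1]=[C:4](c2ccoc2)[C@@H:8]1Cl>>O=[C:2]=[CH:1]/[C:4](c1ccoc1)=[CH:8]\Cl`: a carbonyl oxygen on C2, a furan ring on C4 and a chlorine atom on C8. As drawn, from left to right, this step is an electrocyclic ring opening of a cyclobutenone to a vinylketene. The reactant `O=[C:2]1[CH:1]=[C:4](c2ccoc2)[C@@H:8]1Cl` is built on a four-membered ring of the carbon atoms C2, C1, C4 and C8. C2 is the carbonyl carbon, and its two ring neighbours are C1 and C8. C1 carries one hydrogen and is joined to C4 by the double bond of the ring. C4 carries no hydrogen; its substituent is the furan ring, attached through a furan carbon that is not bonded to the furan oxygen. C8 is the saturated carbon of the ring: it carries the chlorine atom and one hydrogen, lies between C4 and C2, and is a stereocentre as drawn. One bond breaks, C2-C8, and no bond forms. C2-C1 rises to a double bond. C4-C8 rises to a double bond. C1-C4 drops to a single bond. No bond of the furan ring changes, and the two sides of the reaction are isomers. In the open chain of `O=[C:2]=[CH:1]/[C:4](=[CH:8]\Cl)c1ccoc1`, C2 now bears the oxygen and C1 through two double bonds, C1 bears its hydrogen and the single bond to C4, C4 bears the furan ring, and C8 is an alkene carbon with chlorine and hydrogen, its stereocentre gone. Barriers from the reactant at its lowest located minimum, in electronic energy, in the gas phase, on geometries optimised at B3LYP-D3(BJ)/def2-SVP. This step's barrier reads 33.4 kcal/mol at B3LYP-D3(BJ)/def2-SVP and 31.7 kcal/mol at B3LYP-D3(BJ)/def2-TZVP, a move by -1.7 kcal/mol. Among the 578 steps of its class computed alike the median move is -1.3 kcal/mol; between -2.1 kcal/mol and -0.7 kcal/mol lie eight of ten: this step lies inside that span. For a next step of this class computed alike: add the class's median to the barrier at B3LYP-D3(BJ)/def2-SVP and allow for 0.8 kcal/mol: so near the sum came to the barrier at B3LYP-D3(BJ)/def2-TZVP in eight of ten or more of these steps. For this step the sum is 32.1 kcal/mol and the barrier at B3LYP-D3(BJ)/def2-TZVP 31.7 kcal/mol: 0.4 kcal/mol apart, within the allowance.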